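`C[C:8]1=[CH:4][C:6](=O)[C@:2]1(C)C(F)(F)F`

Start with what hangs on the ring. The ring has four carbons: C8, C4, C6 and C2. C2 has no hydrogen: it carries a methyl group and a trifluoromethyl group, and its two ring bonds run to C8 and C6. C6, next to it, is the carbonyl carbon, and its oxygen is the one atom it holds outside the ring. C8, on the other side of C2, carries a methyl group of its own and has a double bond to C4. C4 carries a hydrogen and joins that double bond to the carbonyl carbon C6.

Here is the reaction as drawn, with the labels on the reacting atoms: `C[C:8]1=[CH:4][C:6](=O)[C@:2]1(C)C(F)(F)F>>C/[C:8]([CH:4]=[C:6]=O)=[C:2](\C)C(F)(F)F`. As drawn, from left to right, this step is an electrocyclic ring opening of a cyclobutenone to a vinylketene.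

Lay the two sides next to each other and the bookkeeping is plain. C6-C2 breaks, so the ring is gone. C8-C2 rises to a double bond. C6-C4 rises to a double bond. C6 then has double bonds to both C4 and its oxygen. C4-C8 drops to a single bond. No atom leaves and none comes in: the methyl group stays on C8, and the methyl and trifluoromethyl groups stay on C2.

What would a chemist make of this with only the drawing in hand? The forecaster reasoned that the trifluoromethyl group on C2 would turn inward toward the ketene arm and the methyl group on C2 outward. It thought that an inward turn of such a group would push the barrier up. It reasoned that the opening of the ring and the methyl group on C8 would offset part of that cost. The forecaster expected a barrier above that of an unsubstituted ring.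

The forecaster pictured C6-C2 as only moderately stretched at the energy peak and the new double bonds as only partly formed. It judged the transition state to be central. The forecaster assumed one continuous motion with no intermediate and no hidden second event, so it concluded that the path would run in one stage.

Now to the calculation. Barriers are counted from the minimum at the reactant end of the path; unless something else is named they are given in electronic energy, in the gas phase, at B3LYP-D3(BJ)/def2-SVP. Charges are IAO charges and bond orders are Wiberg bond orders in the IAO basis.

Follow the path from the ring end. What about the bond that breaks? C6-C2 is half changed at 55% of the stretch of the path in which the bonds change. And where does the transition state lie? The transition state lies at 64% of that stretch. The ring bond to look at there is C6-C2, and 64% into the stretch of the path in which the bonds change, the electronic energy at B3LYP-D3(BJ)/def2-SVP in the gas phase stands at 27.5 kcal/mol above the minimum at the reactant end of the path; C6-C2 is 2.21 Å long (bond order 0.34).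

How tall is that climb for this ring? The calculation gives a barrier of 27.5 kcal/mol in electronic energy above the minimum at the reactant end of the path at B3LYP-D3(BJ)/def2-SVP in the gas phase. The second level, run on the same geometry, comes to a barrier of 30.3 kcal/mol in electronic energy above the minimum at the reactant end of the path at ωB97M-V/def2-TZVP//B3LYP-D3(BJ)/def2-SVP in the gas phase. On the height, the blind forecast of 33.0 kcal/mol for the barrier in electronic energy above the minimum at the reactant end of the path at B3LYP-D3(BJ)/def2-SVP in the gas phase was 5.5 kcal/mol too high. The blind forecast that the transition state would be central does not hold: judged by how far the bond changes have come, the transition state is late.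

Now the far side of the saddle point. The link between C6 and C2 is again the thing to look at, and 96% into the stretch of the path in which the bonds change, the electronic energy at B3LYP-D3(BJ)/def2-SVP in the gas phase stands at 21.7 kcal/mol above the minimum at the reactant end of the path; C6-C2 is 2.57 Å long (bond order 0.10). At 96% of that stretch the path is not yet at its end: the energy there lies 17.3 kcal/mol above the minimum at the product end of the path. The calculation gives a reaction energy in electronic energy between the minima at the two ends of the path at B3LYP-D3(BJ)/def2-SVP in the gas phase that comes to 4.4 kcal/mol. The blind forecast that the path would run in one stage holds: the path runs in one stage.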